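Forecast first, numbers after. The forecaster could see the structures and the bonds that change, and it could see no number of the calculation. The step as drawn, with labels on the reacting atoms: `F[C:5](=[CH2:8])/[CH:4]=[CH:6]/CCC/[CH:9]=[CH:1]/F>>F[C:5]1=[CH:4][C@H:6]2CCC[C@@H:9]2[C@@H:1](F)[CH2:8]1`. The step drawn here, read from left to right, is an intramolecular Diels-Alder reaction.

Reading the structures: the diene runs C8, C5, C4, C6 and carries a fluorine on C5. The C1-C9 double bond is the dienophile, with a fluorine on C1. Three methylene groups link C6 to C9. The new bonds are C8-C1 and C6-C9. C5-C4 rises to a double bond, C8-C5 drops to a single bond, C4-C6 drops to a single bond and C1-C9 drops to a single bond. The drawn product has a five-membered ring fused to a six-membered ring. The path in these notes has a trans ring fusion.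

The forecaster reasoned that neither fluorine would activate its partner much. It reasoned that the intrinsic barrier would sit close to that of a plain diene adding to a plain alkene. The forecaster argued that the short tether would give no help in electronic energy, and that forcing the trans fusion would twist the diene and add to the barrier. It expected a barrier above the plain case. The forecaster expected C6-C9 to be the shorter bond at the saddle point, because the short chain should pull its two ends together. It expected C8-C1 to stay long, since the tether would give it no help and the fluorine on C1 should disfavour it. The forecaster concluded that the transition state would be central overall, with one bond advanced and the other still long.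

Now the calculation. For the energies that come here, unless something else is named, barriers are counted from the reactant at its lowest located minimum and given in electronic energy, in the gas phase, at ωB97M-V/def2-TZVP//B3LYP-D3(BJ)/def2-SVP. The climb comes out as a barrier of 32.6 kcal/mol in electronic energy above the reactant at its lowest located minimum at ωB97M-V/def2-TZVP//B3LYP-D3(BJ)/def2-SVP in the gas phase. The blind forecast of 28.0 kcal/mol for the barrier in electronic energy above the reactant at its lowest located minimum at ωB97M-V/def2-TZVP//B3LYP-D3(BJ)/def2-SVP in the gas phase came out 4.6 kcal/mol too low. Across the whole step the calculation has a reaction energy of -38.1 kcal/mol in electronic energy between the reactant and the product, each at its lowest located minimum at ωB97M-V/def2-TZVP//B3LYP-D3(BJ)/def2-SVP in the gas phase.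

On to the geometry of the saddle point, bond by bond. The optimised structure has a C8-C1 distance of 2.26 Å at the transition state. The forecast of 2.40 Å for C8-C1 came out 0.14 Å too long, which counts as a hit. At the tether end of the diene the geometry shows a C6-C9 distance of 2.21 Å. The forecast of 2.15 Å for C6-C9 came out 0.06 Å too short, which counts as a hit. C6-C9 at the transition state, 2.21 Å, is shorter than C8-C1, 2.26 Å. For scale, the path ends with a C8-C1 distance of 1.53 Å at the product end of the path and a C6-C9 distance of 1.53 Å.

Then the electronic side of the same structure. By bond order is meant the Wiberg bond order in the IAO basis, by charge the IAO charge, at B3LYP-D3(BJ)/def2-SVP. The two new bonds stand at C8-C1 with a bond order of 0.35 at the transition state and C6-C9 with a bond order of 0.35. The diene carbons show C5-C4 with a bond order of 1.33, C8-C5 with a bond order of 1.47 and C4-C6 with a bond order of 1.48. The dienophile has C1-C9 with a bond order of 1.48.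

Measured against the whole path, C8-C1 has made 36% of its change in bond order, and C6-C9 has made 35% of its change in bond order. C8-C1 and C6-C9 are about equally far along at the transition state. As a pair, the two forming bonds have made 35% of their change in bond order on average at the transition state. Over the reaction coordinate, along the path C8-C1 and C6-C9 change together, and the path runs in one stage. For the timing, the calculation has a synchronicity of 0.99 at the transition state. The two new bonds are more evenly formed than in the forecast of one bond advanced and the other still long. Finally, the place of the saddle point on the path: the blind forecast that the transition state would be central does not hold: this is an early transition state.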